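`CC(C)(C)/[CH:2]=[CH:6]/[CH2:5][SiH:1](C)C>>CC(C)(C)[C@H:2]([SiH:1](C)C)[CH:6]=[CH2:5]`

`C[Si](C)(C)/[CH:2]=[CH:6]/[CH2:5][SiH:1](C)C>>C[Si](C)(C)[C@H:2]([SiH:1](C)C)[CH:6]=[CH2:5]`

One class holds both reactions shown: taken from left to right as drawn, either one is a 1,3-silyl shift of an allylsilane.

The tert-butyl member and the trimethylsilyl member share one frame: a dimethylsilyl group, with Si1 as its silicon, and a chain of three carbons, C5, C6 and C2. On the left-hand side of each reaction, Si1 is bonded to the methylene carbon C5, and a double bond joins C6 and C2. On the right-hand side of each, Si1 is bonded to C2, and C5 is the terminal methylene carbon of a vinyl group attached to C2 through C6. The Si1-C2 bond is new on the right-hand side, and the Si1-C5 bond is gone. C5-C6 rises to a double bond, and C6-C2 drops to a single bond.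

The one group that is changed is the substituent on C2: a tert-butyl group in the tert-butyl member, a trimethylsilyl group in the trimethylsilyl member. It stands on C2, an atom whose bonds change, on both sides. On the left-hand side, C5 and C6 separate its carbon C2 from Si1. On the right-hand side, it shares C2 with Si1.

The same structures, optimised at B3LYP-D3(BJ)/def2-SVP, are used for both kinds of energy, and the harmonic frequencies come from that level; the four reaction energies are computed at B3LYP-D3(BJ)/def2-SVP for the gas phase; lower means further towards the negative; at 1.0 kcal/mol or less apart, two reaction energies are too close to call; right-hand side less left-hand side, taken between the reactant and the product, each at its lowest located minimum: that is either member's reaction energy; the conditions behind a free energy are an ideal gas at 1 atm for each molecule, and 298.15 K.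

In electronic energy, 4.2 kcal/mol is computed as the reaction energy of the tert-butyl member, -0.4 kcal/mol as that of the trimethylsilyl member; the two differ by 4.6 kcal/mol, with the trimethylsilyl member the lower.

The tert-butyl member's reaction energy in free energy amounts to 5.8 kcal/mol, the trimethylsilyl member's to 0.5 kcal/mol: the trimethylsilyl member is lower in reaction energy by 5.3 kcal/mol.

Run the trimethylsilyl member's reaction forwards and the tert-butyl member's backwards, on paper: the energy of that exchange is the trimethylsilyl member's reaction energy less the tert-butyl member's.

From electronic energy to free energy, +1.6 kcal/mol is the shift of the tert-butyl member's reaction energy and +0.9 kcal/mol that of the trimethylsilyl member's: the difference goes from -4.6 kcal/mol to -5.3 kcal/mol, a change of 0.7 kcal/mol.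

For 241 pairs from 183 reactions of the class, by size, reaction energies shift by 0.4 kcal/mol in the median and differences change by 0.4 kcal/mol; eight in ten differences change by no more than 0.9 kcal/mol; a lower member is named in electronic energy in 133 pairs; in free energy that member stays lower in 111, gives way in none, and the call is too close in 22; this pair was itself counted.

Given a further pair from this class, carry the difference in electronic energy over unchanged; eight times out of ten the difference in free energy lies within 0.9 kcal/mol of that; the lower member stays the lower in 111 of 133 pairs that can be ranked; single reaction energies are shifted no more than differences in this class: 0.4 kcal/mol against 0.4 kcal/mol in the median; the 0.9 kcal/mol reflects how the differences scatter, not how accurate the harmonic treatment is.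

The rule, applied to this pair, misses by 0.7 kcal/mol, within the 0.9 kcal/mol allowed; the trimethylsilyl member stays the lower member, in electronic energy and in free energy.

How often such an estimate holds was counted on some computed cases of the class; for further cases it may hold less often.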